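Bonds to make, by label, in `COC(=O)[N-:1]/[N+:2](C)=[N:3]/C.C/[CH:8]=[CH:6]\C>>COC(=O)[N:1]1[N:2](C)[N:3](C)[C@H:8](C)[C@@H:6]1C`: N3-C8 and N1-C6. The step drawn here, read from left to right, is a 1,3-dipolar cycloaddition of an azimine to an alkene. The azimine `C/[N:3]=[N+:2](\C)[N-:1]C(=O)OC` is an open chain of three nitrogens. N1 carries the formal negative charge and the methoxycarbonyl group; N2 carries the formal positive charge and a methyl group; N3 carries a methyl group and is joined to N2 by the drawn double bond. The alkene `C/[CH:8]=[CH:6]\C` has C8 and C6 joined by a double bond, each of these carbons with one hydrogen and one methyl group, and the two methyl groups are cis. The product `COC(=O)[N:1]1[C@@H:6](C)[C@@H:8](C)[N:3](C)[N:2]1C` is a neutral five-membered ring of N1, N2, N3, C8 and C6: three nitrogens in a row and two carbons. No bond is lost outright on the product side: N3-N2 drops to a single bond, and C8-C6 drops to a single bond. Each ring nitrogen has three single bonds and no formal charge. C8 and C6 are stereocentres in the ring, with their methyl groups cis as drawn. One set of geometries, optimised at B3LYP-D3(BJ)/def2-SVP, serves both levels; the comparison is of electronic energies in the gas phase; reaction energies are differences between the separate, relaxed molecules of the two sides. This step's reaction energy is -31.0 kcal/mol at B3LYP/def2-SVP and -40.7 kcal/mol at B3LYP-D3(BJ)/def2-SVP; that is a shift of -9.7 kcal/mol. Over 232 counted steps of this class, the median shift is -9.4 kcal/mol, with eight of ten between -10.9 kcal/mol and -7.8 kcal/mol; this step, one of those counted, lies inside that span. With a further step of this class in hand, take 9.4 kcal/mol off its reaction energy at B3LYP/def2-SVP to estimate the one at B3LYP-D3(BJ)/def2-SVP, usually to within 1.6 kcal/mol, as far as that span reaches from the median; the margin tells how well the one level can stand in for the other in this class, not how accurate either is. For this step the rule yields -31.0 kcal/mol less 9.4 kcal/mol, that is -40.4 kcal/mol, where B3LYP-D3(BJ)/def2-SVP gives -40.7 kcal/mol, a gap of 0.3 kcal/mol, inside the margin.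

How often such an estimate holds was counted on some computed cases of the class; for further cases it may hold less often.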